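How high is the barrier of the step `N#CCC[S:6]CCC#N.C[C:7](=[O:4])[O:5][OH:3]>>N#CCC[S:6](CCC#N)=[O:3].C[C:7]([OH:4])=[O:5]` at each of five levels of theory, when all five use the same optimised structures?

S6-O3 and H3-O4 are the bonds that have to form; O3-H3 and O3-O5 are the bonds that have to break. Read off the structures, O3 is the peroxide oxygen that carries H3, and it passes from O5 to the sulfur S6, which keeps its two arms, each ending in a cyano group. H3 passes from O3 to O4, the carbonyl oxygen on C7. C7-O4 drops to a single bond and O5-C7 rises to a double bond, so the carbonyl group of the product stands at O5. The two products are a sulfoxide and a carboxylic acid.

The step drawn here, read from left to right, is an oxidation of a sulfide or thiophene at sulfur by a peracid. The barrier is computed for the neutral sulfide and the neutral peracid in the gas phase, so it gives no rate, and this step alone does not show how a sulfide compares with its sulfoxide.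

The saddle point and the minima on both sides were optimised at B3LYP-D3(BJ)/def2-SVP, and each other level in this answer is a single point on those geometries. Three questions are open. How high is the barrier at each level, what reaction energy does each level give, and how far does each barrier lie from that of the optimisation level?

What follows is electronic energy at B3LYP-D3(BJ)/def2-SVP in the gas phase, with each barrier counted from the separated molecules, wherever nothing else is named.

Start with the level of the optimisation. For the saddle point the calculation gives a barrier of 4.7 kcal/mol in electronic energy above the separated molecules at B3LYP-D3(BJ)/def2-SVP in the gas phase. For the full step it comes out with a reaction energy that comes to -30.0 kcal/mol in electronic energy between the separate, relaxed molecules of the two sides at B3LYP-D3(BJ)/def2-SVP in the gas phase.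

The next level to take is B3LYP/def2-SVP, which keeps the basis set of the optimisation. What does it give? Its single points bring a barrier of 9.7 kcal/mol in electronic energy above the separated molecules at B3LYP/def2-SVP//B3LYP-D3(BJ)/def2-SVP in the gas phase. With B3LYP-D3(BJ)/def2-SVP as the reference, B3LYP/def2-SVP//B3LYP-D3(BJ)/def2-SVP gives a barrier, counted from the separated molecules, that is 5.0 kcal/mol higher, in electronic energy in the gas phase. The full step stands at a reaction energy that comes to -29.3 kcal/mol in electronic energy between the separate, relaxed molecules of the two sides at B3LYP/def2-SVP//B3LYP-D3(BJ)/def2-SVP in the gas phase.

Another functional and another basis set come in with M06-2X/6-31G(d). What stands at the saddle point now? The answer here is a barrier of 19.2 kcal/mol in electronic energy above the separated molecules at M06-2X/6-31G(d)//B3LYP-D3(BJ)/def2-SVP in the gas phase. With B3LYP-D3(BJ)/def2-SVP as the reference, M06-2X/6-31G(d)//B3LYP-D3(BJ)/def2-SVP gives a barrier, counted from the separated molecules, that is 14.5 kcal/mol higher, in electronic energy in the gas phase. For the full step there is a reaction energy that comes to -29.2 kcal/mol in electronic energy between the separate, relaxed molecules of the two sides at M06-2X/6-31G(d)//B3LYP-D3(BJ)/def2-SVP in the gas phase.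

The next single points keep that functional and change the basis set. On the same structures they yield a barrier of 20.7 kcal/mol in electronic energy above the separated molecules at M06-2X/def2-TZVP//B3LYP-D3(BJ)/def2-SVP in the gas phase. With B3LYP-D3(BJ)/def2-SVP as the reference, M06-2X/def2-TZVP//B3LYP-D3(BJ)/def2-SVP gives a barrier, counted from the separated molecules, that is 16.0 kcal/mol higher, in electronic energy in the gas phase. The full step now comes to a reaction energy that comes to -40.5 kcal/mol in electronic energy between the separate, relaxed molecules of the two sides at M06-2X/def2-TZVP//B3LYP-D3(BJ)/def2-SVP in the gas phase.

One functional remains, in ωB97X-D/6-311+G(d,p). What does it give for the full step and for the saddle point? The step has a reaction energy that comes to -32.2 kcal/mol in electronic energy between the separate, relaxed molecules of the two sides at ωB97X-D/6-311+G(d,p)//B3LYP-D3(BJ)/def2-SVP in the gas phase. The saddle point stands at a barrier of 14.9 kcal/mol in electronic energy above the separated molecules at ωB97X-D/6-311+G(d,p)//B3LYP-D3(BJ)/def2-SVP in the gas phase. With B3LYP-D3(BJ)/def2-SVP as the reference, ωB97X-D/6-311+G(d,p)//B3LYP-D3(BJ)/def2-SVP gives a barrier, counted from the separated molecules, that is 10.2 kcal/mol higher, in electronic energy in the gas phase. Outside that comparison, ωB97M-V/def2-TZVP, which benchmarks usually find more accurate, gives this step a barrier of 17.6 kcal/mol and a reaction energy of -40.9 kcal/mol on the same geometries.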